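A: The bonds in question stand in this reaction: `CC(C)C[C:7]1=[C:8](Cl)[C@@H:6]2CC[C@H:2]1[C:3]2=[O:1]>>CC(C)C[C:7]1=[CH:2]CC[CH:6]=[C:8]1Cl.[C-:3]#[O+:1]`. C6-C3 breaks and C2-C3 breaks, and C3 leaves with O1 as carbon monoxide.

B: Does any new bond form between two atoms that were apart?

A: None as drawn. The remaining changes are in bond order. C6-C8 rises to a double bond, C7-C2 rises to a double bond, C8-C7 drops to a single bond, and C3-O1 rises to a triple bond. In the reactant, C3 bridges C2 and C6. The product keeps a six-membered ring, with the chlorine on C8 and the isobutyl group on C7.

B: What do we call it?

A: The step drawn here, read from left to right, is a cheletropic loss of carbon monoxide from a cyclic ketone to a diene.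

B: Then what is open? How high is the saddle point, and which number gets the name barrier? Does the answer move with the kind of energy, and from which starting point is it counted?

A: Start with the convention: what follows is electronic energy at ωB97M-V/def2-TZVP on geometries from B3LYP-D3(BJ)/def2-SVP in the gas phase, with each barrier counted from the reactant at its lowest located minimum, wherever nothing else is named. On that footing the saddle point carries a 38.8 kcal/mol barrier in electronic energy above the reactant at its lowest located minimum at ωB97M-V/def2-TZVP//B3LYP-D3(BJ)/def2-SVP in the gas phase.

B: Now add the vibrations, one term at a time. Where does zero-point energy put it?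

A: That count comes to a 36.2 kcal/mol barrier in electronic energy with zero-point energy above the reactant at its lowest located minimum at ωB97M-V/def2-TZVP//B3LYP-D3(BJ)/def2-SVP in the gas phase.

B: And enthalpy?

A: Here the step has a 36.6 kcal/mol barrier in enthalpy above the reactant at its lowest located minimum at ωB97M-V/def2-TZVP//B3LYP-D3(BJ)/def2-SVP in the gas phase.

B: And the next kind along?

A: The calculation places a 35.4 kcal/mol barrier in free energy (harmonic, 1 atm) above the reactant at its lowest located minimum at ωB97M-V/def2-TZVP//B3LYP-D3(BJ)/def2-SVP in the gas phase at this saddle point.

B: What about the soft vibrations?

A: The treatment of low modes after Grimme sets each vibration's entropy between that of a harmonic oscillator and that of a free rotor, closer to the rotor the softer the vibration, and leaves zero-point energy and enthalpy harmonic. With it the step shows a 35.7 kcal/mol barrier in free energy (low modes after Grimme, 1 atm) above the reactant at its lowest located minimum at ωB97M-V/def2-TZVP//B3LYP-D3(BJ)/def2-SVP in the gas phase.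

B: Then change the standard state.

A: The harmonic count becomes a 35.4 kcal/mol barrier in free energy (harmonic, 1 M) above the reactant at its lowest located minimum at ωB97M-V/def2-TZVP//B3LYP-D3(BJ)/def2-SVP in the gas phase. The count with treated low modes becomes a 35.7 kcal/mol barrier in free energy (low modes after Grimme, 1 M) above the reactant at its lowest located minimum at ωB97M-V/def2-TZVP//B3LYP-D3(BJ)/def2-SVP in the gas phase.

B: What about the starting point of the count?

A: The minimum at the reactant end of the path is a starting point of its own. Counted from there, the saddle point carries a 36.8 kcal/mol barrier in electronic energy above the minimum at the reactant end of the path at ωB97M-V/def2-TZVP//B3LYP-D3(BJ)/def2-SVP in the gas phase.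

B: Where does the step lead?

A: The step has a reaction energy of 5.3 kcal/mol in electronic energy between the minima at the two ends of the path at ωB97M-V/def2-TZVP//B3LYP-D3(BJ)/def2-SVP in the gas phase. It also has a reaction energy of 7.2 kcal/mol in electronic energy between the minima at the two ends of the path at B3LYP-D3(BJ)/def2-SVP in the gas phase.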